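The bonds to make and to break can be read, by their labels, from this reaction: `CC[B:5](CC)[CH2:4][C:3](C)=[O:2]>>CC[B:5](CC)[O:2][C:3](C)=[CH2:4]`. As drawn, from left to right, this step is a 1,3-shift of boron from carbon to oxygen in an alpha-boryl ketone. Which bonds are they? B5-O2 is the bond you have to make, and B5-C4 is the bond you have to break. Two further bonds change their order: C4-C3 rises to a double bond, and C3-O2 drops to a single bond.

Now look at what stands at each reacting atom in the reactant. What does boron carry? B5 bears two ethyl groups, and its third neighbour is C4. Both ethyl groups stand on B5 on each side of the arrow, untouched. What about C4? It is a methylene carbon with two hydrogens, set between B5 and C3. And C3? It is the carbonyl carbon of the ketone, joined to C4, to a methyl group and, by a double bond, to O2. In the reactant O2 has C3 as its sole neighbour. The methyl group on C3 is a bystander too, and you find it unchanged on the right.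

How many molecules take part? Count the atoms on both sides and you find the same ones: one molecule on the left, one on the right, and no partner coming in. What is new in the product? B5 now bears O2 in place of C4, O2 bridges B5 and C3, and C3 and C4 share a double bond, which leaves C4 as a terminal methylene end.

Geometries from B3LYP-D3(BJ)/def2-SVP; on them electronic energies in the gas phase, barriers from the reactant at its lowest located minimum. At B3LYP-D3(BJ)/def2-SVP this step's barrier is 10.0 kcal/mol, at B3LYP-D3(BJ)/def2-TZVP 11.4 kcal/mol: a move by +1.4 kcal/mol. Its class, 50 steps computed alike, has a median of +1.4 kcal/mol for that change, with eight of ten from +0.7 kcal/mol to +1.7 kcal/mol: this step lies inside that span. The barrier at B3LYP-D3(BJ)/def2-SVP with the class's median added came within 0.7 kcal/mol of the barrier at B3LYP-D3(BJ)/def2-TZVP in eight of ten or more of these steps: allow for as much on a next step of the class. For this step the sum is 11.4 kcal/mol and the barrier at B3LYP-D3(BJ)/def2-TZVP 11.4 kcal/mol: 0.0 kcal/mol apart, within the allowance; with nothing added the two barriers lie 1.4 kcal/mol apart; this step is one of the 50 steps counted.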